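`N#C[C:2]1=[C:1](C2CCCC2)[C@@H:8]2O[C@H:7]1[CH:5]=[CH:6]2`

Here is how I read this one. Start at the double bond between C1 and C2: C1 carries a cyclopentyl group and C2 carries the cyano group. C1 is bonded to C8 and C2 to C7, and C7 and C8 carry one hydrogen each and are tied to the same bridging oxygen. C7 is also bonded to C5, C8 is also bonded to C6, and C5 and C6 share the second ring double bond. The carbon skeleton is a six-membered ring with that oxygen bridging across it.

The step is `N#C[C:2]1=[C:1](C2CCCC2)[C@@H:8]2O[C@H:7]1[CH:5]=[CH:6]2>>N#C[C:2]#[C:1]C1CCCC1.o1[cH:8][cH:6][cH:5][cH:7]1`. The step drawn here, read from left to right, is a retro-Diels-Alder loss of an alkyne from a 7-oxanorbornadiene to a furan.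

Reading the two sides against each other, two bonds break: C8-C1 and C7-C2. C8-C1 ends on the carbon with the cyclopentyl group and C7-C2 ends on the carbon with the cyano group, so the two bonds are different as drawn. C1 and C2 stay bonded to each other and are joined by a triple bond on the right, in `N#CC#CC1CCCC1`. C5, C6, C7, C8 and the oxygen make up `c1ccoc1`. The cyclopentyl group and the cyano group go off with the alkyne, and the bridging oxygen becomes the ring oxygen of the furan.

Now to the calculation. For the numbers that come, the level is B3LYP-D3(BJ)/def2-SVP in the gas phase and the energies are given in electronic energy, unless something else is named; a barrier is counted from the minimum at the reactant end of the path. Charges are IAO charges and bond orders are Wiberg bond orders in the IAO basis.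

With C8-C1 and C7-C2 as the bonds to watch, how long are they at a point partway up the climb, and where does the energy stand there? 26% into the stretch of the path in which the bonds change, the electronic energy at B3LYP-D3(BJ)/def2-SVP in the gas phase stands at 23.9 kcal/mol above the minimum at the reactant end of the path; C8-C1 is 1.73 Å long (bond order 0.78), C7-C2 is 2.06 Å long (0.59).

Where does the transition state lie on this path? The transition state comes at 49% of the stretch of the path in which the bonds change. Judged by how far the bond changes have come at the transition state, 60% on average (under 40% early, over 60% late), the transition state is central; the per cent of the stretch says where it lies on the way, which is another measure. The path runs in one stage.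

How high is that transition state? The calculation gives a 31.6 kcal/mol barrier in electronic energy above the minimum at the reactant end of the path at B3LYP-D3(BJ)/def2-SVP in the gas phase, and beside it a 39.1 kcal/mol barrier in electronic energy above the minimum at the reactant end of the path at ωB97M-V/def2-TZVP//B3LYP-D3(BJ)/def2-SVP in the gas phase.

Back to C8-C1 and C7-C2, the two bonds that break. 50% into the stretch of the path in which the bonds change, the electronic energy at B3LYP-D3(BJ)/def2-SVP in the gas phase stands at 31.5 kcal/mol above the minimum at the reactant end of the path; C8-C1 is 2.02 Å long (bond order 0.45), C7-C2 is 2.32 Å long (0.28). At 50% of that stretch the path is not yet at its end: the energy there lies 25.6 kcal/mol above the minimum at the product end of the path. The step as a whole comes out with a 5.9 kcal/mol reaction energy in electronic energy between the minima at the two ends of the path at B3LYP-D3(BJ)/def2-SVP in the gas phase.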